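Groups on the reacting atoms, as drawn in `C/[N:4]=[N+:3](\C)[N-:6]c1ccccc1Cl.Br[C:7]#[CH:1]>>C[N:4]1[N:3](C)[N:6](c2ccccc2Cl)[CH:1]=[C:7]1Br`: a methyl group on N4, a methyl group on N3, an ortho-chlorophenyl group on N6, a bromine on C7 and a hydrogen on C1.

As drawn, from left to right, this step is a 1,3-dipolar cycloaddition of an azimine to an alkyne.

The azimine is the three-nitrogen chain N4, N3, N6. N4 is double-bonded to N3, and N3 is single-bonded to N6. N3 carries the formal positive charge and N6 the formal negative charge. The chlorine stands on the ring carbon next to the one bonded to N6. The alkyne is bromoacetylene: two carbons joined by a triple bond, C7 at the bromine end and C1 at the hydrogen end.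

Two bonds form. N4-C7 joins the methyl-bearing end of the chain to the bromine-bearing carbon, and N6-C1 joins the aryl-bearing end to the hydrogen-bearing carbon. Both ends of the chain therefore take up the alkyne, while the middle nitrogen, N3, makes no new bond. N4-N3 drops to a single bond. C7-C1 is triple in the alkyne and double in the product. N3-N6 is a single bond on both sides of the drawing. The two methyl groups, the aryl ring and its chlorine stay attached where they were.

New in the product is a ring of five atoms, closed by the two new carbon-nitrogen bonds. N4 now bears its methyl group and C7, N6 bears its aryl group and C1, and the formal charges on N3 and N6 are gone. C7 keeps its bromine and C1 its hydrogen.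

The geometries come from B3LYP-D3(BJ)/def2-SVP; the barriers, electronic energies in the gas phase, count from the separated molecules.

The barrier of this step: 14.7 kcal/mol at M06-2X/def2-TZVP; 13.3 kcal/mol at ωB97M-V/def2-TZVP; the move, -1.4 kcal/mol.

Among the 255 steps of its class computed alike the median move is -0.9 kcal/mol; between -1.7 kcal/mol and -0.2 kcal/mol lie eight of ten: this step lies inside that span.

Add the class's median to a barrier at M06-2X/def2-TZVP: in eight of ten or more of these steps the sum lay within 0.8 kcal/mol of the barrier at ωB97M-V/def2-TZVP; on a next step of the class allow for as much.

Tried on this step: 13.8 kcal/mol expected, 13.3 kcal/mol found at ωB97M-V/def2-TZVP: off by 0.5 kcal/mol, inside the allowance.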